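`O=[C:1]1O[CH:9]=[C:3](O)C[O:6]1`

The forecaster thought at once of what the product would cost. It reasoned that a six-membered ring would be exchanged for two three-membered rings joined through C3-C9, and it judged that such a product should lie high above the starting ring.

What do the drawn structures demand? The reactant is `O=[C:1]1O[CH:9]=[C:3](O)C[O:6]1` and the product is `O=[C:1]1O[CH:9]1[C:3]1(O)C[O:6]1`. C1 is the carbonyl carbon of the ring, held between two ring oxygens, one of which is O6. C9 and C3 are the two carbons of the ring double bond, and C3 carries the hydroxyl group. On the way to the product C1-C9 forms, C3-O6 forms and C1-O6 breaks. C3-C9 drops to a single bond. The four reacting atoms C1, C9, C3 and O6 make up a ring of four atoms at the transition state.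

Where on the path would the transition state stand? The forecaster reasoned that a strongly uphill step should have a transition state that looks like the product. It expected both new bonds to be fairly short there already, and it expected the bond from C1 to O6 to be largely gone.

Which of the two new bonds would be the shorter one? The forecaster expected the oxygen to close its small ring on C3 ahead of the carbon-carbon closure. The oxygen contact should therefore be the shorter of the two in its view.

How high would the barrier be? The forecaster argued that an oxygen sliding across a former double bond should be very costly. It held that pulling the carbonyl carbon into a three-membered ring in the same motion would put the cost beyond that of an ordinary addition.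

Now the geometry of the saddle point. The calculation gives 1.55 Å for C1-C9 and 1.99 Å for C3-O6 and 1.92 Å for C1-O6 at the transition state. At the other end it gives C1-C9 at 1.46 Å at the product end of the path and C3-O6 at 1.40 Å.

How far has each bond come? On the terms used, bond orders are Wiberg bond orders in the IAO basis and charges are IAO charges, at B3LYP-D3(BJ)/def2-SVP. By that count C1-C9 has made 76% of its change in bond order at the transition state, and C3-O6 has made 31% of its change in bond order. For the bond that opens, C1-O6 has made 66% of its change in bond order. Over the whole set, the three forming and breaking bonds have made 58% of their change in bond order on average. As for the course of events, the path runs in one stage, and along the path C3-O6 lags behind C1-C9. The forecast that C3-O6 would close first, and so be the shorter contact at the transition state, does not hold.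

Where does the charge sit? The calculation finds O6 with a charge of -0.34 e at the reactant end of the path and C3 with a charge of 0.15 e. At the saddle point it finds O6 with a charge of -0.52 e at the transition state and C3 with a charge of 0.36 e.

Then the energies. By the convention kept throughout, barriers are counted from the minimum at the reactant end of the path; unless something else is named they are given in electronic energy, in the gas phase, at ωB97M-V/def2-TZVP//B3LYP-D3(BJ)/def2-SVP. The calculation gives a barrier of 81.6 kcal/mol in electronic energy above the minimum at the reactant end of the path at ωB97M-V/def2-TZVP//B3LYP-D3(BJ)/def2-SVP in the gas phase. For the step as a whole it gives a reaction energy of 39.0 kcal/mol in electronic energy between the minima at the two ends of the path at ωB97M-V/def2-TZVP//B3LYP-D3(BJ)/def2-SVP in the gas phase.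

The verdicts come item by item. On the height of the climb, the blind forecast of 68.0 kcal/mol for the barrier in electronic energy above the minimum at the reactant end of the path at ωB97M-V/def2-TZVP//B3LYP-D3(BJ)/def2-SVP in the gas phase came out 13.6 kcal/mol too low. On the place of the saddle point along the path, the blind forecast that the transition state would be late does not hold: the transition state is central. On the carbon-carbon contact, the blind forecast of 2.05 Å for C1-C9 at the transition state came out 0.50 Å too long. On the oxygen contact, the forecast of 1.95 Å for C3-O6 came out 0.04 Å too short, which counts as a hit.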